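Start with what is drawn. One reactant, `[CH:2]#[N+:8][CH2-:7]`, is a chain of three heavy atoms: C2 at one end carries one hydrogen, N8 in the middle bears the formal positive charge, and the methylene C7 at the other end bears the formal negative charge. The other reactant, `[CH2:1]=[CH:5]COC`, is a terminal alkene. C1 is its unsubstituted methylene end, and C5 carries a methoxymethyl group, which puts the ether oxygen one carbon away from the double bond. In the product `COC[C@H:5]1[CH:2]=[N:8][CH2:7][CH2:1]1` the bond C2-C5 forms and the bond C7-C1 forms, so a ring closes. C5-C1 drops to a single bond. The ring has five members, with a carbon-nitrogen double bond between C2 and N8 and the methoxymethyl group on the saturated carbon C5.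

The forecaster reasoned that this kind of charged three-atom chain is among the most reactive partners for an alkene. It reasoned that bending the chain toward the ring shape should cost very little energy. The ether oxygen was thought to do hardly anything to the double bond. The substituent on C5 was expected to add only a small cost over a bare alkene, so the climb should stay very low. For the energy released, the forecaster argued that two pi bonds are exchanged for two sigma bonds and that a high-energy charged chain becomes an ordinary cyclic imine. It therefore expected a very strongly downhill reaction.

A word on conventions: the level is ωB97M-V/def2-TZVP//B3LYP-D3(BJ)/def2-SVP in the gas phase and the energies are given in electronic energy, unless something else is named; a barrier is counted from the separated molecules. For this ring closure the calculation finds a 6.8 kcal/mol barrier in electronic energy above the separated molecules at ωB97M-V/def2-TZVP//B3LYP-D3(BJ)/def2-SVP in the gas phase. On the height of the climb, the blind forecast of 6.0 kcal/mol for the barrier in electronic energy above the separated molecules at ωB97M-V/def2-TZVP//B3LYP-D3(BJ)/def2-SVP in the gas phase was 0.8 kcal/mol too low, which counts as a hit. The product side comes out with a -77.3 kcal/mol reaction energy in electronic energy between the separate, relaxed molecules of the two sides at ωB97M-V/def2-TZVP//B3LYP-D3(BJ)/def2-SVP in the gas phase. The blind forecast of -68.0 kcal/mol for the reaction energy in electronic energy between the separate, relaxed molecules of the two sides at ωB97M-V/def2-TZVP//B3LYP-D3(BJ)/def2-SVP in the gas phase was 9.3 kcal/mol too high.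

That barrier depends on where the count starts. The two reactants can settle into a complex on the way to the saddle point, and from that starting point the same saddle point shows a 9.6 kcal/mol barrier in electronic energy above the complex of the two partners at ωB97M-V/def2-TZVP//B3LYP-D3(BJ)/def2-SVP in the gas phase. At the geometry's own level, counted from the complex of the two partners the barrier in electronic energy at B3LYP-D3(BJ)/def2-SVP in the gas phase is 3.4 kcal/mol higher than counted from the separated molecules. Keep basis-set superposition in mind: with a double-zeta basis, partners that sit close use each other's basis functions, so the complex and the saddle point both come out a few kcal/mol too low relative to the separated molecules.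

The other variable is the method applied to the same structures: keeping the structures of the saddle point and of the minima on both sides as B3LYP-D3(BJ)/def2-SVP gave them, the barrier in electronic energy above the separated molecules in the gas phase is 4.3 kcal/mol at B3LYP-D3(BJ)/def2-SVP, 8.2 kcal/mol at B3LYP/6-31G(d), 5.6 kcal/mol at B3LYP-D3(BJ)/def2-TZVP, 7.0 kcal/mol at M06-2X/def2-TZVP and 6.8 kcal/mol at ωB97M-V/def2-TZVP. Stated as shifts, set against B3LYP-D3(BJ)/def2-SVP, B3LYP/6-31G(d)//B3LYP-D3(BJ)/def2-SVP raises the barrier, counted from the separated molecules, by 3.9 kcal/mol, both in electronic energy in the gas phase. With the triple-zeta basis and the same functional, set against B3LYP-D3(BJ)/def2-SVP, B3LYP-D3(BJ)/def2-TZVP//B3LYP-D3(BJ)/def2-SVP raises the barrier, counted from the separated molecules, by 1.3 kcal/mol, both in electronic energy in the gas phase. Finally, set against B3LYP-D3(BJ)/def2-SVP, M06-2X/def2-TZVP//B3LYP-D3(BJ)/def2-SVP raises the barrier, counted from the separated molecules, by 2.7 kcal/mol, both in electronic energy in the gas phase.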